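`C=CC[N:4]=[N+:7]=[N-:1].FC(F)[C:5]#[CH:6]>>C=CC[n:4]1[n:7][n:1][c:5](C(F)F)[cH:6]1`

`C=CC[N:4]=[N+:7]=[N-:1].c1coc([C:5]#[CH:6])n1>>C=CC[n:4]1[n:7][n:1][c:5](-c2ncco2)[cH:6]1`

As drawn, from left to right, either reaction is a 1,3-dipolar cycloaddition of an azide to an alkyne.

What stays the same in the difluoromethyl member and the oxazol-2-yl member: the azide, allyl azide, whose chain N4, N7, N1 hangs from the allylic methylene through N4, with the formal plus charge on N7 and the formal minus charge on N1. Its terminal alkene takes no part in the drawn change and stands as it was in the product. The other partner is in each case a terminal alkyne, with hydrogen on C6 and the substituent on C5. Two new bonds close the ring: N4-C6 forms and N1-C5 forms. No bond breaks as drawn. C6-C5 is triple on the left and a ring bond on the right; N4-N7 and N7-N1 are drawn double in the azide and are ring bonds on the right. The one change is the group on C5: in the difluoromethyl member, a carbon with two fluorines and a hydrogen; in the oxazol-2-yl member, an oxazole ring joined through the carbon between its oxygen and nitrogen. Either group sits directly on a reacting atom, C5. Each product is a triazole with five ring atoms: allyl on N4, hydrogen on C6, the group on C5, and N7 and N1 bare.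

Both kinds of energy are asked on one set of geometries, optimised at B3LYP-D3(BJ)/def2-SVP, with the harmonic frequencies from there; at 1.0 kcal/mol or less a gap counts as too close to call; the two barriers have one kind of zero: the separated molecules; the barriers are told at B3LYP-D3(BJ)/def2-SVP, in the gas phase, all of them; a free energy here means 298.15 K and an ideal gas at 1 atm for every molecule; the free energy, unlike the electronic energy, counts that two separate molecules give up free motion to reach one saddle point.

In electronic energy, the difluoromethyl member has a barrier of 11.0 kcal/mol and the oxazol-2-yl member one of 13.0 kcal/mol: the two lie 2.0 kcal/mol apart, and the difluoromethyl member has the lower barrier.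

In free energy the calculation gives 24.0 kcal/mol for the difluoromethyl member and 25.6 kcal/mol for the oxazol-2-yl member; the gap is 1.6 kcal/mol, and the lower barrier is the difluoromethyl member's.

Going from electronic energy to free energy, the barrier of the difluoromethyl member moves by +13.0 kcal/mol, that of the oxazol-2-yl member by +12.6 kcal/mol; the oxazol-2-yl member's barrier less the difluoromethyl member's makes a gap of +2.0 kcal/mol before the change and of +1.6 kcal/mol after, a move of 0.4 kcal/mol.

With 420 pairs of 327 reactions of this class counted, 12.5 kcal/mol is the median size of a barrier's move and 0.5 kcal/mol that of a gap's; eight of ten gaps move by 1.0 kcal/mol or less; where the gap is called in electronic energy, in 226 pairs, the order holds in free energy in 165, turns in 3 and is too close to call in 58; the count holds this pair too.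

Turning to a further pair of the class, what the gap is in electronic energy serves as the estimate in free energy, and 1.0 kcal/mol is what eight of ten keep within; a barrier by itself moves by 12.5 kcal/mol in the median, at least twice as far as a gap (0.5 kcal/mol); what is counted is how the change of the kind of energy carries through a pair, not the error of the harmonic treatment.

This pair's own move of the gap, 0.4 kcal/mol, lies within the 1.0 kcal/mol of eight in ten; and the order stands: the lower barrier is the difluoromethyl member's in electronic energy and in free energy.

How often such an estimate holds was counted on some computed cases of the class; for further cases it may hold less often.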